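How high is the barrier for `C/[C:9](O)=[CH:1]\[CH:4](N)[NH:2]C>>C[C:9](O)(/[CH:1]=[CH:4]/N)[NH:2]C`, and how far does that number depend on the level of theory?

Start with the ring of four atoms at the saddle point: N2, C9, C1 and C4, the atoms among which the bonds change. Now read the drawn structures. In the reactant, N2 bears a methyl group and a hydrogen and is bound to C4. C4 also carries an amino group and is joined to C1, and C1 is double-bonded to C9, which holds a hydroxyl group and a methyl group. In the product, N2 is bound to C9, and the amino group stays on C4. The bond N2-C9 forms and C4-N2 breaks. C9-C1 drops to a single bond and C4-C1 rises to a double bond.

The saddle point and the minima on both sides were optimised at B3LYP-D3(BJ)/def2-SVP, and every other level in this answer is a single point on those geometries. Two questions stand open. How high is the barrier at the geometry's own level, and what does each other level give for it? And what does each level give for the reaction energy?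

What follows is electronic energy at B3LYP-D3(BJ)/def2-SVP in the gas phase wherever nothing else is named, with each barrier counted from the minimum at the reactant end of the path. Starting there, the calculation arrives at a barrier of 56.1 kcal/mol in electronic energy above the minimum at the reactant end of the path at B3LYP-D3(BJ)/def2-SVP in the gas phase. Between the two ends, the step comes to a -5.0 kcal/mol reaction energy in electronic energy between the minima at the two ends of the path at B3LYP-D3(BJ)/def2-SVP in the gas phase.

Take next the single point that keeps the basis set of the geometry's level. That single point yields a barrier of 57.1 kcal/mol in electronic energy above the minimum at the reactant end of the path at B3LYP/def2-SVP//B3LYP-D3(BJ)/def2-SVP in the gas phase. For the step as a whole it yields a -5.2 kcal/mol reaction energy in electronic energy between the minima at the two ends of the path at B3LYP/def2-SVP//B3LYP-D3(BJ)/def2-SVP in the gas phase. In electronic energy in the gas phase, the change from B3LYP-D3(BJ)/def2-SVP to B3LYP/def2-SVP//B3LYP-D3(BJ)/def2-SVP moves the barrier, counted from the minimum at the reactant end of the path, by 1.0 kcal/mol, which counts as about the same.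

Two levels with another functional and another basis set remain. The first of them gives the step a barrier of 62.5 kcal/mol in electronic energy above the minimum at the reactant end of the path at M06-2X/def2-TZVP//B3LYP-D3(BJ)/def2-SVP in the gas phase. The same single point brings a -5.8 kcal/mol reaction energy in electronic energy between the minima at the two ends of the path at M06-2X/def2-TZVP//B3LYP-D3(BJ)/def2-SVP in the gas phase. In electronic energy in the gas phase, the change from B3LYP-D3(BJ)/def2-SVP to M06-2X/def2-TZVP//B3LYP-D3(BJ)/def2-SVP raises the barrier, counted from the minimum at the reactant end of the path, by 6.4 kcal/mol.

The remaining single point gives the step a barrier of 61.0 kcal/mol in electronic energy above the minimum at the reactant end of the path at ωB97M-V/def2-TZVP//B3LYP-D3(BJ)/def2-SVP in the gas phase. This single point brings a -5.7 kcal/mol reaction energy in electronic energy between the minima at the two ends of the path at ωB97M-V/def2-TZVP//B3LYP-D3(BJ)/def2-SVP in the gas phase. In electronic energy in the gas phase, the change from B3LYP-D3(BJ)/def2-SVP to ωB97M-V/def2-TZVP//B3LYP-D3(BJ)/def2-SVP raises the barrier, counted from the minimum at the reactant end of the path, by 4.9 kcal/mol.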